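The forecaster could see the structures of the two molecules and of the product, which bonds form, the level and the medium. What it could not see was any number of the calculation: no barrier, no length, no bond order. Everything it said had to come from the drawing.

It worked from this reaction: `Clc1ccccc1-[c:5]1[n:7][n:8][cH:6][n:9][n:10]1.CO[C:1]#[CH:4]>>CO[C:1]1=[CH:4][C@H:6]2[N:8]=[N:7][C@:5]1(c1ccccc1Cl)[N:10]=[N:9]2`. As drawn, from left to right, this step is a Diels-Alder reaction of an azine with an alkyne. Partner A is `Clc1ccccc1-[c:5]1[n:7][n:8][cH:6][n:9][n:10]1`, which bears C5, C6, N7, N8, N9 and N10, and partner B is `[CH:4]#[C:1]OC`, which bears C1 and C4.

Read the drawing as a synthetic chemist would. The ring of partner A has six atoms, two carbons and four nitrogens. C5 carries the chlorophenyl ring and C6 carries a hydrogen. C5 is bonded to N7 and N10, while C6 is bonded to N8 and N9, so the two carbons stand opposite each other. In partner B, C1 carries the methoxy group and C4 carries a hydrogen. Two bonds form, C5-C1 and C6-C4. C1-C4 is drawn triple on the left and double on the right. N7-N8 and N10-N9 rise to double bonds. The product is drawn with C5 and C6 joined by three bridges of two atoms each.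

The forecaster reasoned that the four ring nitrogens would make partner A the electron-poor side. It thought that the empty orbital of that ring would have its largest lobes on C5 and C6. It assumed that the methoxy group would push electron density onto C4, which would make C4 the nucleophilic end of partner B. The forecaster expected C6-C4 to be comparatively short at the transition state. It expected C5-C1 to remain long, since the methoxy-bearing C1 would be meeting the aryl-bearing C5. The forecaster reasoned that the methoxy group and the ring nitrogens should make the orbital gap small, and that this should ease the barrier compared with an unactivated alkyne. It also reasoned that a linear alkyne would be a poor nucleophile, and that this should keep the barrier from vanishing. It expected the transition state to be early, with both forming bonds still long.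

Now the saddle point, starting at the carbon with the aryl group. The optimised structure has C5-C1 at 2.57 Å at the transition state. The forecast of 2.60 Å for C5-C1 proved 0.03 Å too long, which counts as a hit.

Then the opposite carbon. Here the calculation shows C6-C4 at 1.96 Å. The forecast of 2.15 Å for C6-C4 proved 0.19 Å too long. For scale, the finished bonds stand at C5-C1 at 1.51 Å at the product end of the path and C6-C4 at 1.48 Å.

For the state of each bond, by bond order is meant the Wiberg bond order in the IAO basis, by charge the IAO charge, at B3LYP-D3(BJ)/def2-SVP. The two forming bonds carry a bond order of 0.15 for C5-C1 at the transition state and a bond order of 0.45 for C6-C4. Around C5, the ring links carry a bond order of 1.27 for C5-N10 and a bond order of 1.28 for C5-N7. Around C6 stand a bond order of 1.19 for N9-C6 and a bond order of 1.21 for N8-C6. The two links between nitrogens carry a bond order of 1.59 for N10-N9 and a bond order of 1.55 for N7-N8. The link between the alkyne carbons has a bond order of 2.32 for C1-C4.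

How far along is each forming bond? C5-C1 has made 15% of its change in bond order, and C6-C4 has made 43% of its change in bond order. The two forming bonds have made 29% of their change in bond order on average. The blind forecast that the transition state would be early holds: the transition state is early. As for the sequence, along the path C6-C4 changes before C5-C1. Along the path the bonds change in one stage.

Turning to energy, here the level is ωB97M-V/def2-TZVP//B3LYP-D3(BJ)/def2-SVP in the gas phase, energies are told in electronic energy and a barrier is measured from the separated molecules, save where something else is named. The step as a whole comes to a -49.5 kcal/mol reaction energy between the separate, relaxed molecules of the two sides, in electronic energy at ωB97M-V/def2-TZVP//B3LYP-D3(BJ)/def2-SVP in the gas phase.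

The price of reshaping the two molecules comes next. The 17.7 kcal/mol of electronic energy to distort partner A, the 10.0 kcal/mol of electronic energy to distort partner B and the electronic interaction energy of -20.2 kcal/mol between them add up to the barrier of 7.5 kcal/mol in electronic energy above the separated molecules at B3LYP-D3(BJ)/def2-SVP in the gas phase.

What about the surroundings? Going from the gas phase to the SMD (solvation model based on density) continuum model of toluene at B3LYP-D3(BJ)/def2-SVP, in electronic energy, raises the barrier, counted from the separated molecules, by 2.0 kcal/mol. Going from the gas phase to the SMD (solvation model based on density) continuum model of acetonitrile at B3LYP-D3(BJ)/def2-SVP, in electronic energy, moves the barrier, counted from the separated molecules, by 0.7 kcal/mol: the two values count as about the same.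

That leaves the height of the climb across the methods. Keeping the structures of the saddle point and of the minima on both sides as B3LYP-D3(BJ)/def2-SVP gave them, the barrier in electronic energy above the separated molecules in the gas phase is 7.5 kcal/mol at B3LYP-D3(BJ)/def2-SVP, 17.4 kcal/mol at B3LYP/6-31G(d), 4.8 kcal/mol at PBE0-D3(BJ)/def2-SVP, 13.4 kcal/mol at ωB97X-D/6-311+G(d,p) and 14.1 kcal/mol at ωB97M-V/def2-TZVP. The blind forecast of 17.0 kcal/mol for the barrier in electronic energy above the separated molecules at ωB97M-V/def2-TZVP//B3LYP-D3(BJ)/def2-SVP in the gas phase proved 2.9 kcal/mol too high.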